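`CO[c:5]1[cH:4][cH:3]c(=O)o[cH:6]1.CS[C:7]#[C:1]C>>CO[C:5]1=[CH:4][C@H:3]2C(=O)O[C@@H:6]1[C:7](SC)=[C:1]2C`

`C[c:5]1[cH:4][cH:3]c(=O)o[cH:6]1.CS[C:7]#[C:1]C>>CS[C:7]1=[C:1](C)[C@H:3]2C(=O)O[C@@H:6]1[C:5](C)=[CH:4]2`

The pair shown is made of two reactions of a single class: from left to right as drawn, a Diels-Alder reaction of a 2-pyrone with an alkyne each time.

Single change between the two: C5 of the pyrone carries a methoxy group in the methoxy member and a methyl group in the methyl member. Left-hand side, both members: that pyrone, a six-membered ring with one ring oxygen and a lactone carbonyl, plus the alkyne partner, with a methyl group on C1 and a methylthio group on C7. Right-hand side: one molecule, a bicycle, with a six-membered carbon ring spanned by the lactone bridge. New on the right are two bonds, C3-C1 and C6-C7. No bond breaks as drawn. The triple bond C1-C7 is now a double bond, and the ring double bonds C3-C4 and C5-C6 each drop to a single bond. C4-C5 rises to a double bond. Where the group sits: on the left on C5, an end of both C4-C5 and C5-C6, next to C6, which takes a new bond, and two bonds away from C3, which takes the other. On the right it stands on C5 again, now a carbon of the C4-C5 double bond, next to the bridgehead C6.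

Only the level changes; the reaction energies stay electronic and in the gas phase; one definition serves both members: right-hand side less left-hand side, taken between the separate, relaxed molecules of the two sides; reactants and products keep the structures optimised at B3LYP-D3(BJ)/def2-SVP, at whichever level their energy is computed; lower means further towards the negative; at 1.0 kcal/mol or less apart, two reaction energies are too close to call.

The methoxy member's reaction energy at B3LYP-D3(BJ)/def2-SVP amounts to -43.1 kcal/mol, the methyl member's to -39.3 kcal/mol; the difference comes to 3.8 kcal/mol, and the lower value belongs to the methoxy member.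

Taken at B3LYP-D3(BJ)/def2-TZVP, the reaction energy is -36.1 kcal/mol in the methoxy member's case and -32.4 kcal/mol in the methyl member's, so that the methoxy member lies 3.7 kcal/mol lower.

The difference, the methyl member's reaction energy less the methoxy member's, is what a formal exchange would cost or give: the methyl member's reaction forwards together with the methoxy member's backwards.

From B3LYP-D3(BJ)/def2-SVP to B3LYP-D3(BJ)/def2-TZVP, +7.0 kcal/mol is the shift of the methoxy member's reaction energy and +6.9 kcal/mol that of the methyl member's; the difference was +3.8 kcal/mol and becomes +3.7 kcal/mol: a change of 0.1 kcal/mol.

For 533 pairs from 315 reactions of the class, a pair's difference changes by a median of 0.5 kcal/mol, against 7.0 kcal/mol for a reaction energy alone, both as sizes; in eight pairs out of ten the change is 1.0 kcal/mol or less; of 414 pairs with a lower member at B3LYP-D3(BJ)/def2-SVP, that member is still the lower at B3LYP-D3(BJ)/def2-TZVP in 377, the other one in none, and the call is too close in 37; this pair was itself counted.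

On a further pair from this class, estimate the difference at B3LYP-D3(BJ)/def2-TZVP by the one at B3LYP-D3(BJ)/def2-SVP; eight times out of ten the two lie within 1.0 kcal/mol; in 377 of the 414 ranked pairs the lower member stays the same; for a single reaction energy the median shift is 7.0 kcal/mol, two times the difference's 0.5 kcal/mol or more; the counts compare one setting with the other and give no verdict on either level.

For this pair the rule is off by 0.1 kcal/mol, a miss within the 1.0 kcal/mol that covers eight pairs in ten; the ranking is the same both times: the methoxy member lies lower at B3LYP-D3(BJ)/def2-SVP and at B3LYP-D3(BJ)/def2-TZVP.

How often such an estimate holds was counted on some computed cases of the class; for further cases it may hold less often.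

For steps of this kind the more reliable ωB97M-V/def2-TZVP puts the reaction energy about 9 kcal/mol lower than B3LYP-D3(BJ)/def2-TZVP does.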